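Take the bonds that have to be made and broken, and read them off this reaction by their labels: `C/[CH:5]=[CH:9]/[CH2:1][CH2:8]/[CH:4]=[CH:6]/c1ccco1>>C[C@@H:5]([CH:9]=[CH2:1])[C@@H:6](c1ccco1)[CH:4]=[CH2:8]`. As drawn, from left to right, this step is a Cope rearrangement.

Which bond is new? C5-C6 forms, joining two carbons that share no bond in the reactant. Which bond goes? C1-C8 breaks, the single bond between the two methylene groups in the middle of the chain. Now look at the double bonds: C9-C1 rises to a double bond, C8-C4 rises to a double bond, C5-C9 drops to a single bond, and C4-C6 drops to a single bond. That makes six reacting atoms, and you can walk round them in the order C5, C9, C1, C8, C4, C6 and back to C5. At the saddle point they form a ring of six atoms, a chair.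

What is the reactant, then? You have an open chain of seven carbons. It starts with a methyl group on C5, runs through the double bond between C5 and C9, then through the methylene carbons C1 and C8, then through the double bond between C4 and C6, and it ends at C6, which carries a furan ring. That ring has five atoms, one of them oxygen, and it is tied to C6 through the carbon next to the oxygen.

And what sits at the reacting atoms? C5 bears the methyl group and C6 bears the furan ring, and these are the two carbons that the new bond joins. C9 and C4, their neighbours, carry one hydrogen each. C1 and C8 carry two hydrogens each in the reactant, and each is a methylene end in the product.

What do you find in the product? C5 holds the methyl group, a hydrogen and the vinyl group made of C9 and C1. C6 holds the furan ring, a hydrogen and the vinyl group made of C4 and C8. Both C5 and C6 are stereocentres as drawn, and each now has four single bonds.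

Energies are electronic, at B3LYP-D3(BJ)/def2-SVP in the gas phase, counted from the minimum at the reactant end of the path; how far a bond has come means the share made of its change in Wiberg bond order between the path's two ends. 34.2 kcal/mol is the barrier, +9.4 kcal/mol the reaction energy. The saddle point has C5-C6 at 2.19 Å (bond order 0.41) and C1-C8 at 2.28 Å (bond order 0.33). At the saddle point the two forming and breaking bonds have come 55% of their way on the mean; its class, 509 steps computed alike, has a median of 49%, with eight of ten from 47% to 53%: this step lies over the upper end of that span. Up to a reaction energy of -2.0 kcal/mol, their median, these steps make up the half with the lower reaction energies, with saddle points at a median of 48%; the other half at 50%: in this class the bonds have come less far at the saddle points of the steps with the lower reaction energies; this step is of the half with the higher reaction energies. Its class beside two others computed alike, in the order of their median reaction energies; each gives that median and the median of how far the bonds have come at the saddle points: 46 steps of the kind a 1,3-dipolar cycloaddition of a nitrile ylide to an alkyne: -91.5 kcal/mol, 16%; 90 steps of the kind a Wolff rearrangement: -23.2 kcal/mol, 40%; this step's own class, 509 steps: -2.0 kcal/mol, 49%. At the more reliable ωB97M-V/def2-TZVP the median reaction energy for the Wolff rearrangement would be about -33 kcal/mol in place of -23.2 kcal/mol.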